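`CC(=O)OC[S:6]C.CC(C)[C:8](=[O:5])[O:4][OH:7]`

The bonds to make are S6-O7 and H7-O5 and the bonds to break are O7-H7 and O7-O4, their heavy atoms all labelled in the reaction as drawn: `CC(=O)OC[S:6]C.CC(C)[C:8](=[O:5])[O:4][OH:7]>>CC(=O)OC[S@@:6](C)=[O:7].CC(C)[C:8]([OH:5])=[O:4]`. The step drawn here, read from left to right, is an oxidation of a sulfide or thiophene at sulfur by a peracid.

Take the sulfide. S6 carries two carbon groups: a plain methyl group on one side, and on the other a methylene carbon that leads to the oxygen of an acetate ester. That ester group is drawn the same on both sides of the arrow, and none of its bonds changes. The other molecule is the peracid of isobutyric acid. C8 is its carbonyl carbon: it bears an isopropyl group, a double bond to O5 and a single bond to O4. O4 is joined to O7, and O7 carries H7, so the chain runs from C8 through O4 and O7 to H7. Neither molecule contains a ring as drawn.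

At the peracid end, O7 parts from O4 and goes across to S6, so O7-O4 breaks and S6-O7 forms. O7 also gives up its hydrogen: O7-H7 breaks, and H7 passes to O5, the carbonyl oxygen of the same peracid, where H7-O5 forms. On the carbon, C8-O5 drops to a single bond and O4-C8 rises to a double bond.

What is new in the products is this. S6 now bears O7 as a sulfoxide oxygen, drawn with a double bond and with one defined configuration at sulfur. C8 now belongs to isobutyric acid, with O4 as its carbonyl oxygen and O5 carrying the former H7.

Gas phase, electronic energies, barriers from the complex of the two partners; the geometries come from B3LYP-D3(BJ)/def2-SVP. From the separated molecules this step's barrier at B3LYP-D3(BJ)/def2-SVP reads 1.8 kcal/mol; they first bind to a complex 13.1 kcal/mol below them, and from that complex the barriers here are counted. The depth of the complex is no sharp number here: in a double-zeta basis close partners borrow each other's basis functions, and that lowers both the complex and the transition state by a few kcal/mol against the separated molecules. At B3LYP-D3(BJ)/def2-SVP this step's barrier is 14.9 kcal/mol, at B3LYP-D3(BJ)/def2-TZVP 12.8 kcal/mol: a move by -2.1 kcal/mol. The 75 steps of its class computed alike show -3.3 kcal/mol in the median for that change, eight of ten between -4.7 kcal/mol and -2.0 kcal/mol: this step lies inside that span. The barrier at B3LYP-D3(BJ)/def2-SVP with the class's median added came within 1.4 kcal/mol of the barrier at B3LYP-D3(BJ)/def2-TZVP in eight of ten or more of these steps: allow for as much on a next step of the class. For this step too the sum came within the allowance: 11.6 kcal/mol, 1.2 kcal/mol from its barrier at B3LYP-D3(BJ)/def2-TZVP; with nothing added the two barriers lie 2.1 kcal/mol apart; this step is one of the 75 steps counted.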